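`COc1cc[c:1](-[c:7]2[n:6][o:8][c:4](=O)[o:9]2)cc1>>COc1cc[c:1]([N:6]=[C:7]=[O:9])cc1.O=[C:4]=[O:8]`

`COC(=O)c1cc[c:1](-[c:7]2[n:6][o:8][c:4](=O)[o:9]2)cc1>>COC(=O)c1cc[c:1]([N:6]=[C:7]=[O:9])cc1.O=[C:4]=[O:8]`

The two reactions drawn here belong to one class: read from left to right, each is a loss of carbon dioxide from a dioxazolone to an isocyanate (the Lossen type).

Same in both: a five-membered dioxazolone ring made of C7, N6, O8, C4 and O9, with a carbonyl oxygen outside the ring on C4 and a benzene ring attached through C1 to C7. The bond changes are also shared by the 4-methoxyphenyl member and the 4-(methoxycarbonyl)phenyl member. One bond is new and three are broken: C1-N6 forms, while C1-C7, N6-O8 and C4-O9 break. N6-O8 and C4-O9 lie in the five-membered ring, and C1-C7 is the link between the two rings. C7-O9 rises to a double bond, and O8-C4 rises to a double bond as well.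

The one change is the group on the benzene ring, para to C1. The 4-methoxyphenyl member carries a methoxy group there, and the 4-(methoxycarbonyl)phenyl member carries a methoxycarbonyl group, a methyl ester. C1 is the reacting atom of the benzene ring, forming one bond and breaking one. Two ring carbons separate it from the carbon that bears the group on either path round the ring, so the group is further off, on no reacting atom and next to none.

Products in both: an isocyanate, with N6 bonded to C1 and C7, and O9 double-bonded to C7, with the para group still in place; and carbon dioxide, built from C4, O8 and the carbonyl oxygen.

A barrier means, for both members, the height above the reactant at its lowest located minimum; the numbers compared are electronic energies in the gas phase; no lower barrier is named where the two lie within 1.0 kcal/mol; both levels are asked on one set of geometries, optimised at B3LYP-D3(BJ)/def2-SVP.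

At B3LYP-D3(BJ)/def2-SVP one finds a barrier of 41.5 kcal/mol for the 4-methoxyphenyl member and of 42.6 kcal/mol for the 4-(methoxycarbonyl)phenyl member: the 4-methoxyphenyl member has the lower one, by 1.1 kcal/mol.

The barriers at ωB97M-V/def2-TZVP are 44.8 kcal/mol for the 4-methoxyphenyl member and 45.2 kcal/mol for the 4-(methoxycarbonyl)phenyl member, a gap of 0.4 kcal/mol: too close to call.

With the change of level the 4-methoxyphenyl member's barrier moves by +3.3 kcal/mol and the 4-(methoxycarbonyl)phenyl member's by +2.6 kcal/mol; the gap, the 4-(methoxycarbonyl)phenyl member's barrier less the 4-methoxyphenyl member's, goes from +1.1 kcal/mol to +0.4 kcal/mol: a move of 0.7 kcal/mol.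

With 269 pairs of 190 reactions of this class counted, a single barrier moves by a median of 3.3 kcal/mol, the gap of a pair by a median of 0.3 kcal/mol, signs left aside; eight of ten gaps keep within 0.7 kcal/mol; 63 of the pairs have a gap that is called at B3LYP-D3(BJ)/def2-SVP: at ωB97M-V/def2-TZVP the order is kept in 34 of these, turned round in 1 and too close to call in 28; this pair is one of those counted.

As for a further pair of this class, the gap at B3LYP-D3(BJ)/def2-SVP carries over to ωB97M-V/def2-TZVP as it is, within 0.7 kcal/mol in eight cases of ten; the barriers themselves move at least twice as far: 3.3 kcal/mol in the median against 0.3 kcal/mol; how true either level is lies outside these numbers.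

Worked on this pair: a move of 0.7 kcal/mol, within the 0.7 kcal/mol that eight of ten keep; the order of the two is called at B3LYP-D3(BJ)/def2-SVP and too close to call at ωB97M-V/def2-TZVP.

How often such an estimate holds was counted on some computed cases of the class; for further cases it may hold less often.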